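Question: for the step `C1C[C:4](=[CH2:7])[C:1]1=[CH2:5].c1cncc(C[CH:3]=[O:6])c1>>c1cncc(C[C@H:3]2[CH2:5][C:1]3=[C:4](CC3)[CH2:7][O:6]2)c1`, how high is the barrier and what does the transition state look like?

The forecaster reasoned that the small ring would lock the diene in its reactive arrangement, so that no conformational penalty should be paid. It reasoned that an aldehyde with only an alkyl substituent would bring no electronic help, and that the diene would bring none either.

As drawn, from left to right, this step is a hetero-Diels-Alder reaction of a diene with a heterodienophile. Partner A is `[CH2:5]=[C:1]1CC[C:4]1=[CH2:7]`, which bears C1, C4, C5 and C7, and partner B is `[O:6]=[CH:3]Cc1cccnc1`, which bears C3 and O6.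

In partner A the four-membered ring holds C1 and C4 as neighbours, and each of them carries an exocyclic methylene, C5 on C1 and C7 on C4. In partner B the carbonyl carbon C3 is double-bonded to O6 and bears a methylene group that links it to a pyridine ring. Two bonds form, C5-C3 and C7-O6, and a six-membered ring closes through C3, C5, C1, C4, C7 and O6. That ring shares C1 and C4 with the four-membered ring. In the product C1-C4 rises to a double bond, C5-C1 and C4-C7 each drop to a single bond, and C3-O6 drops to a single bond.

The forecaster argued that a carbonyl group should be a poor partner for an unactivated diene. It reasoned that the diene end C5 would attack the carbonyl carbon C3, so that bond formation at C3 should run in front. It expected C5-C3 to be fairly well developed at the transition state, and it expected C7-O6 to remain long. The oxygen should still be largely a carbonyl oxygen there. The forecaster reasoned that the cost of bringing two molecules together at room temperature should add to the free-energy barrier. The forecaster judged that both forming bonds would lie well beyond their final lengths and that the diene framework would be only partly flattened. That should place the transition state between early and late, a central one.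

The calculation locates an exo transition state, in which the reacting atoms form a ring of six atoms. The next question is how long the forming bonds are there. For the carbon-carbon bond the optimised structure has C5-C3 measuring 1.99 Å at the transition state. The forecast of 2.08 Å for C5-C3 is 0.09 Å longer than the calculated value and counts as a hit. The carbon-oxygen bond comes with C7-O6 measuring 2.05 Å, and the forecast of 2.38 Å for C7-O6 is 0.33 Å longer than the calculated value. The path ends with C5-C3 measuring 1.55 Å at the product end of the path and C7-O6 measuring 1.42 Å.

Bond orders are Wiberg bond orders in the IAO basis and charges are IAO charges, at B3LYP-D3(BJ)/def2-SVP. How far have the forming bonds come? The saddle point carries a C5-C3 bond order of 0.52 at the transition state and a C7-O6 bond order of 0.35. C5-C3 stands at 52% of its change in bond order, and C7-O6 stands at 36% of its change in bond order. The two forming bonds have made 44% of their change in bond order on average. Within partner A the structure has a C1-C4 bond order of 1.36, a C5-C1 bond order of 1.37 and a C4-C7 bond order of 1.46. The carbonyl group of partner B shows a C3-O6 bond order of 1.41. At the transition state, C5-C3 is further along than C7-O6. That leaves the look of the transition state: the blind forecast that the transition state would be central holds: the transition state is central. The path has a single stage.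

For the energetics, here the level is ωB97M-V/def2-TZVP//B3LYP-D3(BJ)/def2-SVP in the gas phase, energies are told in free energy (low modes after Grimme, 1 atm) and a barrier is measured from the separated molecules, save where something else is named. The frontier orbitals open this part, and the gap from the HOMO of partner A to the LUMO of partner B at B3LYP-D3(BJ)/def2-SVP, 5.2 eV, is smaller than the gap from the HOMO of partner B to the LUMO of partner A at B3LYP-D3(BJ)/def2-SVP, 5.8 eV. Between the partners, partner A has given up 0.25 e of charge at the transition state, and partner B has taken up 0.25 e of charge at the transition state. Reaching the saddle geometry has a price: the electronic distortion energy of partner B at B3LYP-D3(BJ)/def2-SVP in the gas phase, 17.9 kcal/mol, is smaller than that of partner A, 26.5 kcal/mol. The two partners then meet with an electronic interaction energy of -26.3 kcal/mol between the two distorted partners at the transition state at B3LYP-D3(BJ)/def2-SVP in the gas phase. Over the whole step the calculation gives a reaction energy of -5.1 kcal/mol between the separate, relaxed molecules of the two sides, in free energy (low modes after Grimme, 1 atm) at ωB97M-V/def2-TZVP//B3LYP-D3(BJ)/def2-SVP in the gas phase. The electronic profile has a barrier of 18.0 kcal/mol above the separated molecules, in electronic energy at B3LYP-D3(BJ)/def2-SVP in the gas phase. Finally the climb that decides the question comes out as a barrier of 40.3 kcal/mol above the separated molecules, in free energy (low modes after Grimme, 1 atm) at ωB97M-V/def2-TZVP//B3LYP-D3(BJ)/def2-SVP in the gas phase. The blind forecast of 32.0 kcal/mol for the barrier in free energy (low modes after Grimme, 1 atm) above the separated molecules at ωB97M-V/def2-TZVP//B3LYP-D3(BJ)/def2-SVP in the gas phase lies 8.3 kcal/mol under the calculated value.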